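`N#C[C:2]#[N+:3][O-:4].CC(=O)O[CH:9]=[C:7](C)C>>CC(=O)O[C@H:9]1[O:4][N:3]=[C:2](C#N)[C:7]1(C)C`

`N#C[C:2]#[N+:3][O-:4].C[C:7](C)=[CH:9]C=O>>C[C:7]1(C)[C:2](C#N)=[N:3][O:4][C@H:9]1C=O`

The two reactions drawn here belong to one class: read from left to right, each is a 1,3-dipolar cycloaddition of a nitrile oxide to an alkene.

The one change between the two structures is the group on C9: an acetoxy group, bound through its ester oxygen, in the acetoxy member, and a formyl group, bound through its carbonyl carbon, in the formyl member. The nitrile oxide is the same in both reactions: a linear chain C2, N3, O4, drawn with a positive charge on N3 and a negative charge on O4, with a cyano group on C2. In each alkene, C7 carries two methyl groups, and C9 carries one hydrogen and the group that varies. Two bonds form in both reactions, C2-C7 and O4-C9, and none is drawn as breaking. C7-C9 drops to a single bond, and C2-N3, drawn triple in the nitrile oxide, is drawn double in the product. The varied group therefore sits directly on an atom that gains a bond, and its own bonds are drawn unchanged. Each product contains a five-membered ring of O4, N3, C2, C7 and C9. In that ring, C2 still bears the cyano group, C7 the two methyl groups, and C9 the hydrogen and the acetoxy or formyl group.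

Every barrier below is an electronic energy in the gas phase; the two barriers have one kind of zero: the separated molecules; at 1.0 kcal/mol or less a gap counts as too close to call; one set of geometries, from B3LYP-D3(BJ)/def2-SVP, serves both levels. At B3LYP/def2-SVP the calculation gives 17.7 kcal/mol for the acetoxy member and 19.2 kcal/mol for the formyl member, a gap of 1.5 kcal/mol with the acetoxy member as the lower. The acetoxy member comes to a barrier of 9.5 kcal/mol at B3LYP-D3(BJ)/def2-SVP, the formyl member to one of 10.9 kcal/mol: the two lie 1.4 kcal/mol apart, and the acetoxy member has the lower barrier. The acetoxy member's barrier moves by -8.2 kcal/mol from B3LYP/def2-SVP to B3LYP-D3(BJ)/def2-SVP, the formyl member's by -8.3 kcal/mol; taken as the formyl member's barrier less the acetoxy member's, the gap is +1.5 kcal/mol at B3LYP/def2-SVP and +1.4 kcal/mol at B3LYP-D3(BJ)/def2-SVP, a move of 0.1 kcal/mol. Across 781 counted pairs of 884 reactions in this class, barriers move by 7.6 kcal/mol in the median, gaps by 0.5 kcal/mol, each taken without its sign; in eight of ten pairs the gap moves by 1.2 kcal/mol at most; among the 420 pairs with a called gap at B3LYP/def2-SVP the order is the same at B3LYP-D3(BJ)/def2-SVP for 353, the other way round for 8 and too close to call for 59; this pair is among those counted. Where a further pair of the class comes in, the estimate of the gap at B3LYP-D3(BJ)/def2-SVP is the gap at B3LYP/def2-SVP, to within 1.2 kcal/mol in eight cases of ten; a single barrier is another matter: its median move, 7.6 kcal/mol, is at least twice the gap's, 0.5 kcal/mol; none of these numbers says how accurate either level is. For this pair the gap's move is 0.1 kcal/mol: within the 1.2 kcal/mol of eight in ten; the pair's order holds: the acetoxy member has the lower barrier at B3LYP/def2-SVP and at B3LYP-D3(BJ)/def2-SVP.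

How often such an estimate holds was counted on some computed cases of the class; for further cases it may hold less often.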